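Read the groups at the reacting atoms off the drawing: `[CH:4]#[N+:3][S-:5].C=CC(=O)OC[CH:8]=[CH2:9]>>C=CC(=O)OC[C@H:8]1[CH:4]=[N:3][S:5][CH2:9]1`. The step drawn here, read from left to right, is a 1,3-dipolar cycloaddition of a nitrile sulfide to an alkene. In the nitrile sulfide, C4 carries one hydrogen and is joined to N3, and S5 stands at the other end of the three-atom chain, with the positive formal charge on N3 and the negative one on S5. The second molecule is allyl acrylate, an ester with a carbon-carbon double bond at each end. The labelled double bond is the allyl one: C8 carries one hydrogen and the methylene group joined to the ester oxygen, while C9 is a terminal methylene end. Two bonds form, C4-C8 and S5-C9, which joins C4 to the substituted alkene carbon and S5 to the terminal one. C4-N3 drops from a triple to a double bond, and C8-C9 drops to a single bond. The product is a five-membered ring of C8, C4, N3, S5 and C9 with no formal charges, and C8 is drawn there as a stereocentre. The barriers told here are electronic energies, all at B3LYP-D3(BJ)/def2-SVP; barriers are heights above the separated molecules; the geometries are those optimised in the gas phase, and a solvent model enters by single-point energies on them. For this step a barrier of 2.5 kcal/mol in the gas phase stands beside one of 4.5 kcal/mol in a conductor-like polarizable continuum model of toluene: the change of medium shifts the barrier by +2.0 kcal/mol. With 570 steps of this class counted, this change of medium moves the barrier by +1.4 kcal/mol in the median; +0.9 kcal/mol to +2.3 kcal/mol covers eight of ten steps; this step is one of the counted; it lies within that span. When a further step of the class is taken up, add 1.4 kcal/mol to the value in the gas phase, and the result estimates that step's barrier in the conductor-like model of toluene, in most cases within 0.9 kcal/mol, the farthest that the span runs from its median; such a margin leaves the continuum model's own error aside; more than half of the median shift is margin here (0.9 kcal/mol of 1.4 kcal/mol): the direction carries to a further step, the size much less so. This step's barrier by the rule is 2.5 kcal/mol plus 1.4 kcal/mol, which is 3.9 kcal/mol; in the conductor-like model of toluene the calculation finds 4.5 kcal/mol, a distance of 0.6 kcal/mol, inside the margin; with nothing added the gap would be 2.0 kcal/mol.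

How often such an estimate holds was counted on some computed cases of the class; for further cases it may hold less often.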